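`[CH2:2]=[CH:3][CH:6]=[CH2:5].Clc1ccccc1[CH:1]=[O:4]`

Let us start with what is on the board. The aldehyde carbon C1 carries one hydrogen and a benzene ring with a chlorine ortho to it, and O4 is doubly bonded to C1. On the other side, C2 and C5 are bare methylene ends, and C3 and C6 each carry one hydrogen. Written out, the step is `[CH2:2]=[CH:3][CH:6]=[CH2:5].Clc1ccccc1[CH:1]=[O:4]>>Clc1ccccc1[C@H:1]1[CH2:2][CH:3]=[CH:6][CH2:5][O:4]1`. As drawn, from left to right, this step is a hetero-Diels-Alder reaction of a diene with a heterodienophile. Two bonds form, C2-C1 and C5-O4, and the drawn product has a six-membered ring of C1, C2, C3, C6, C5 and O4. C3-C6 rises to a double bond, while C2-C3, C6-C5 and C1-O4 each drop to a single bond.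

From the structures one would expect a carbonyl group to be a poor partner for a plain diene. The forecaster reasoned that their orbitals should be ill matched in energy. It expected a barrier above that of an ordinary all-carbon case. The forecaster thought the ring on C1 would slightly lower the acceptor orbital of the carbonyl. It reasoned that the ring would also lose its conjugation with the carbonyl. Trading two pi bonds for a carbon-carbon and a carbon-oxygen single bond should release energy. The forecaster argued that the strong carbonyl pi bond and the lost conjugation would make the release smaller than in a carbon-only case.

Let us fix our terms: here the level is ωB97M-V/def2-TZVP//B3LYP-D3(BJ)/def2-SVP in the gas phase, energies are told in electronic energy and a barrier is measured from the separated molecules, save where something else is named. Our anchor is a barrier of 23.3 kcal/mol in electronic energy above the separated molecules at ωB97M-V/def2-TZVP//B3LYP-D3(BJ)/def2-SVP in the gas phase. The blind forecast of 27.0 kcal/mol for the barrier in electronic energy above the separated molecules at ωB97M-V/def2-TZVP//B3LYP-D3(BJ)/def2-SVP in the gas phase lies 3.7 kcal/mol over the calculated value.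

Now we walk through the kinds of energy. With zero-point energy included, we write a barrier of 25.5 kcal/mol in electronic energy with zero-point energy above the separated molecules at ωB97M-V/def2-TZVP//B3LYP-D3(BJ)/def2-SVP in the gas phase. The enthalpy of activation is the enthalpy difference between the saddle point and the starting molecules, which combines electronic energy with zero-point and thermal terms. On that scale we write a barrier of 24.4 kcal/mol in enthalpy above the separated molecules at ωB97M-V/def2-TZVP//B3LYP-D3(BJ)/def2-SVP in the gas phase. Moving to free energy, the board carries a barrier of 38.5 kcal/mol in free energy (harmonic, 1 atm) above the separated molecules at ωB97M-V/def2-TZVP//B3LYP-D3(BJ)/def2-SVP in the gas phase. Treating the low modes after Grimme, we have a barrier of 39.1 kcal/mol in free energy (low modes after Grimme, 1 atm) above the separated molecules at ωB97M-V/def2-TZVP//B3LYP-D3(BJ)/def2-SVP in the gas phase. Changing the standard state with harmonic modes, we write a barrier of 36.6 kcal/mol in free energy (harmonic, 1 M) above the separated molecules at ωB97M-V/def2-TZVP//B3LYP-D3(BJ)/def2-SVP in the gas phase. The same change with the Grimme treatment brings us to a barrier of 37.2 kcal/mol in free energy (low modes after Grimme, 1 M) above the separated molecules at ωB97M-V/def2-TZVP//B3LYP-D3(BJ)/def2-SVP in the gas phase.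

From where do we count? So far our zero has been the separated molecules. Taking the minimum at the reactant end of the path as zero, the free-energy count is a barrier of 29.4 kcal/mol in free energy (low modes after Grimme, 1 M) above the complex of the two partners at ωB97M-V/def2-TZVP//B3LYP-D3(BJ)/def2-SVP in the gas phase. The electronic count from that zero is a barrier of 25.9 kcal/mol in electronic energy above the complex of the two partners at ωB97M-V/def2-TZVP//B3LYP-D3(BJ)/def2-SVP in the gas phase. Counted from the complex of the two partners the barrier in electronic energy at B3LYP-D3(BJ)/def2-SVP in the gas phase is 4.1 kcal/mol higher than counted from the separated molecules. The depth of the complex is no sharp number here: in a double-zeta basis close partners borrow each other's basis functions, and that lowers both the complex and the transition state by a few kcal/mol against the separated molecules.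

Where does the step lead? The path has a -16.1 kcal/mol reaction energy in electronic energy between the minima at the two ends of the path at B3LYP-D3(BJ)/def2-SVP in the gas phase. We also have a -19.0 kcal/mol reaction energy in electronic energy between the minima at the two ends of the path at ωB97M-V/def2-TZVP//B3LYP-D3(BJ)/def2-SVP in the gas phase. The step shows a -26.5 kcal/mol reaction energy in electronic energy between the separate, relaxed molecules of the two sides at ωB97M-V/def2-TZVP//B3LYP-D3(BJ)/def2-SVP in the gas phase. The blind forecast of -14.0 kcal/mol for the reaction energy in electronic energy between the separate, relaxed molecules of the two sides at ωB97M-V/def2-TZVP//B3LYP-D3(BJ)/def2-SVP in the gas phase lies 12.5 kcal/mol over the calculated value.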